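Which bond closes the ring in `Fc1ccccc1[C:5]#[N+:4][N-:2][CH:9]=[CH2:1]>>Fc1ccccc1[C:5]1=[N:4][N:2]=[CH:9][CH2:1]1`, and how far has it come at the transition state? As drawn, from left to right, this step is a 1,5-electrocyclisation of an N-vinyl nitrile imine.

The chain runs from C5 through N4 and N2 to C9 and ends at the methylene carbon C1. C5 bears a phenyl ring with fluorine on the carbon next to the point of attachment. C5-N4 is drawn as a triple bond, N4 carries the formal positive charge, N2 carries the formal negative charge, and C9-C1 is drawn as a double bond. In the product these same five atoms form a five-membered ring, so the two ends of the chain must meet: C5-C1 is the new bond, and it is the one bond that forms. Around it, C9-C1 drops to a single bond, N2-C9 rises to a double bond, and C5-N4 is drawn double in the product. The product carries no formal charges.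

The drawing leaves these questions open. How long is the new bond at the saddle point? How far have the bonds moved there? Do the two ring-closing carbons exchange charge on the way? Then, how high is the barrier, and where does the step end?

The forming bond appears with C5-C1 at 2.39 Å at the transition state, against C5-C1 at 1.51 Å at the product end of the path. Charges are IAO charges and bond orders are Wiberg bond orders in the IAO basis, at B3LYP-D3(BJ)/def2-SVP. The saddle point has C5-C1 with a bond order of 0.33 at the transition state. C5-C1 has made 28% of its change in bond order. The neighbouring carbon bonds stand with C9-C1 with a bond order of 1.57 and N2-C9 with a bond order of 1.34. Along the nitrogen part of the chain there are C5-N4 with a bond order of 1.96 and N2-N4 with a bond order of 1.36. The transition state is early. Along the path the bonds change in one stage.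

For the charge question, the calculation assigns a charge of 0.05 e on C5 at the reactant end of the path and a charge of 0.04 e on C5 at the transition state. The partner in the new bond shows a charge of -0.37 e on C1 at the reactant end of the path and a charge of -0.36 e on C1 at the transition state.

Now the energies: what follows is free energy (low modes after Grimme, 1 M) at ωB97M-V/def2-TZVP on geometries from B3LYP-D3(BJ)/def2-SVP in the gas phase wherever nothing else is named, with each barrier counted from the minimum at the reactant end of the path. The step has a 14.4 kcal/mol barrier in free energy (low modes after Grimme, 1 M) above the minimum at the reactant end of the path at ωB97M-V/def2-TZVP//B3LYP-D3(BJ)/def2-SVP in the gas phase. It ends with a reaction energy in free energy (low modes after Grimme, 1 M) between the minima at the two ends of the path at ωB97M-V/def2-TZVP//B3LYP-D3(BJ)/def2-SVP in the gas phase that comes to -48.3 kcal/mol.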